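`CC(=O)[NH:6][CH2:3][CH2:8]C`

An acetyl group sits on N6, which also bears one hydrogen and a propyl chain. The reactant `C[CH2:8][CH2:3][NH:6]C(C)=O` is a secondary amide. C3 is the carbon of that chain bonded to N6, a methylene with two hydrogens, one of them H3. C8 is the next methylene along the chain, and it carries the terminal methyl group.

Drawn as a reaction, the step is `CC(=O)[NH:6][CH2:3][CH2:8]C>>CC(=O)[NH+:6]=[CH-:3].C[CH3:8]`.

What changes in this step is this: a carbon-hydrogen bond forms, a carbon-carbon bond breaks, a carbon-hydrogen bond breaks and a carbon-nitrogen single bond becomes a double bond; the class of this step holds steps that start from one molecule, taken from two public data sets and computed anew, that share one pattern of such changes with it. Membership goes by the changing bonds and by which of them share an atom, not by what else the molecule bears; the largest member has 10 non-hydrogen atoms.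

Between which atoms do the bonds change? C3-H3 breaks and C8-H3 forms: H3 passes from C3 to C8. C8-C3 breaks, and the propyl chain comes apart into a one-carbon fragment on N6 and a two-carbon fragment.

What is new in the products? C3-N6 rises to a double bond in `[CH-:3]=[NH+:6]C(C)=O`, drawn with a formal positive charge on N6 and a formal negative charge on C3, and C3 now bears one hydrogen. C8 now bears the former H3 in ethane, `CC`.

Which atoms make up the ring at the saddle point? C3, C8 and H3 form a three-membered ring there, and N6 lies outside it.

Electronic energies in the gas phase, barriers from the minimum at the reactant end of the path; both levels on geometries from B3LYP-D3(BJ)/def2-SVP.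

Between B3LYP-D3(BJ)/def2-SVP and ωB97M-V/def2-TZVP this step's barrier moves by +4.5 kcal/mol: from 84.6 kcal/mol to 89.1 kcal/mol. Eight of ten of the 94 steps of its class computed alike show a move between +0.8 kcal/mol and +9.3 kcal/mol, with a median of +5.3 kcal/mol: this step lies inside that span. The barrier at ωB97M-V/def2-TZVP of a next step computed alike is estimated by its barrier at B3LYP-D3(BJ)/def2-SVP with the class's median added, give or take 4.5 kcal/mol: it held in eight of ten or more of these steps. For this step the sum of 84.6 kcal/mol and the median is 89.9 kcal/mol; the barrier at ωB97M-V/def2-TZVP is 89.1 kcal/mol, 0.8 kcal/mol away, within the allowance; without the median the distance is 4.5 kcal/mol. This step is one of the 94 steps counted.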